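Two new bonds have to be made in `N#Cc1ccc([N:7]=[N+:3]=[N-:1])cc1.CS(=O)(=O)/[CH:4]=[CH:2]/C>>CS(=O)(=O)[C@@H:4]1[N:7](c2ccc(C#N)cc2)[N:3]=[N:1][C@H:2]1C`: N7-C4 and N1-C2. Each joins an end nitrogen of the azide chain to a carbon of the alkene, while N3, in the middle of that chain, gains no new partner. In the drawn structures C4-C2 drops to a single bond, and N7-N3 drops to a single bond too. The product holds a ring of five atoms: N7 carries the cyanophenyl group, C4 the methylsulfonyl group and C2 the methyl group. As drawn, from left to right, this step is a 1,3-dipolar cycloaddition of an azide to an alkene.

One saddle point connects these structures, yet the barrier of that saddle point can be quoted in several ways. How high is it in bare electronic energy? What becomes of that number when vibrational terms enter, when free energy takes the place of enthalpy, and when the standard state is exchanged? And what happens when the structures stay as they are and only the level of theory is exchanged?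

To fix a common ground, unless something else is named, barriers are counted from the separated molecules and given in electronic energy, in the gas phase, at ωB97M-V/def2-TZVP//B3LYP-D3(BJ)/def2-SVP. On this ground the calculation gives the step a 19.5 kcal/mol barrier in electronic energy above the separated molecules at ωB97M-V/def2-TZVP//B3LYP-D3(BJ)/def2-SVP in the gas phase.

From that bare number the kinds of energy can be taken in turn. Zero-point energy is the vibrational energy that a molecule keeps even in its lowest quantum state. Including it, the step shows a 20.4 kcal/mol barrier in electronic energy with zero-point energy above the separated molecules at ωB97M-V/def2-TZVP//B3LYP-D3(BJ)/def2-SVP in the gas phase. Enthalpy is the next kind, and here the step has a 20.0 kcal/mol barrier in enthalpy above the separated molecules at ωB97M-V/def2-TZVP//B3LYP-D3(BJ)/def2-SVP in the gas phase. Free energy comes after it, where the same saddle point carries a 33.6 kcal/mol barrier in free energy (harmonic, 1 atm) above the separated molecules at ωB97M-V/def2-TZVP//B3LYP-D3(BJ)/def2-SVP in the gas phase. The treatment of the low modes is the next choice, and it brings a 34.9 kcal/mol barrier in free energy (low modes after Grimme, 1 atm) above the separated molecules at ωB97M-V/def2-TZVP//B3LYP-D3(BJ)/def2-SVP in the gas phase. The comparison can also be drawn on the geometries' own footing: at B3LYP-D3(BJ)/def2-SVP in the gas phase, free energy (low modes after Grimme, 1 atm) in place of electronic energy raises the barrier, counted from the separated molecules, by 15.4 kcal/mol. The standard state is the last choice on this road. With the harmonic treatment it gives a 31.8 kcal/mol barrier in free energy (harmonic, 1 M) above the separated molecules at ωB97M-V/def2-TZVP//B3LYP-D3(BJ)/def2-SVP in the gas phase. With the low modes treated apart, the entry is a 33.0 kcal/mol barrier in free energy (low modes after Grimme, 1 M) above the separated molecules at ωB97M-V/def2-TZVP//B3LYP-D3(BJ)/def2-SVP in the gas phase.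

Now the geometries stay fixed while the energies are taken anew. One set of structures, the saddle point and the minima on both sides as optimised at B3LYP-D3(BJ)/def2-SVP, gives a barrier in electronic energy above the separated molecules in the gas phase of 11.3 kcal/mol at B3LYP-D3(BJ)/def2-SVP, 22.8 kcal/mol at B3LYP/6-31G(d), 17.7 kcal/mol at M06-2X/6-311+G(d,p) and 19.5 kcal/mol at ωB97M-V/def2-TZVP. Two of these values can also be set directly beside the geometry's own number. In the first comparison, set against B3LYP-D3(BJ)/def2-SVP, B3LYP/6-31G(d)//B3LYP-D3(BJ)/def2-SVP raises the barrier, counted from the separated molecules, by 11.5 kcal/mol; both barriers are in electronic energy in the gas phase. In the second, set against B3LYP-D3(BJ)/def2-SVP, M06-2X/6-311+G(d,p)//B3LYP-D3(BJ)/def2-SVP raises the barrier, counted from the separated molecules, by 6.4 kcal/mol; both barriers are in electronic energy in the gas phase.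

What remains is where the step leads, the ring on the other side of the saddle point. The path has a reaction energy of -17.1 kcal/mol in electronic energy between the minima at the two ends of the path at B3LYP-D3(BJ)/def2-SVP in the gas phase. The step ends with a reaction energy of -21.3 kcal/mol in electronic energy between the minima at the two ends of the path at ωB97M-V/def2-TZVP//B3LYP-D3(BJ)/def2-SVP in the gas phase.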